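Study notes, one step, read from the drawing first. `F[C:8][Cl:1].Clc1ccccc1[SiH3:2]>>F[C@@H:8]([Cl:1])[SiH2:2]c1ccccc1Cl` On the left, C8 holds the fluorine and Cl1 and nothing else. Its partner has Si2 on a benzene ring, with a chlorine on the ring carbon right next to the one that bears silicon. Si2 carries three hydrogens, and H2 is one of them. On the right, C8 holds four substituents: the fluorine, Cl1, Si2 and the former H2. Si2 still sits on the ring, now with two hydrogens and C8. The ring and its chlorine are drawn alike on both sides, and the fluorine and Cl1 stay on C8 in the drawing. Counting at Si2: one bond to carbon on the left, two on the right. Counting at C8: no bond to hydrogen on the left, one on the right. So C8-Si2 forms, C8-H2 forms and Si2-H2 breaks. H2 starts on Si2 and ends on C8, and both new bonds meet at C8.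

The step drawn here, read from left to right, is an insertion of a singlet carbene into the Si-H bond of a hydrosilane.

Two conventions for all the numbers to come. Unless something else is named, an energy here is an electronic energy at B3LYP-D3(BJ)/def2-SVP in the gas phase and a barrier is counted from the complex of the two partners. Also, bond orders are Wiberg bond orders in the IAO basis.

Now along the path, with an eye on the three labelled bonds C8-Si2, C8-H2 and Si2-H2. Once 26% of the stretch of the path in which the bonds change lies behind, the electronic energy at B3LYP-D3(BJ)/def2-SVP in the gas phase has come to 6.5 kcal/mol above the complex of the two partners; C8-Si2 measures 3.13 Å (bond order 0.09), C8-H2 measures 1.94 Å (0.11), Si2-H2 measures 1.50 Å (0.83).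

Where does the transition state lie? The transition state lies at 86% of the stretch of the path in which the bonds change. How far along is it by the bonds themselves? Judged by how far the bond changes have come at the transition state, 75% on average (under 40% early, over 60% late), the transition state is late; the per cent of the stretch says where it lies on the way, which is another measure. How high is that saddle point? The climb to it comes out as a barrier of 12.4 kcal/mol above the complex of the two partners, in electronic energy at B3LYP-D3(BJ)/def2-SVP in the gas phase. Beside it stands a barrier of 15.9 kcal/mol above the complex of the two partners, in electronic energy at ωB97M-V/def2-TZVP//B3LYP-D3(BJ)/def2-SVP in the gas phase. Along the path the bonds change in one stage.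

Now the same three bonds again, with Si2-H2 as the one to watch. Once 97% of the stretch of the path in which the bonds change lies behind, the electronic energy at B3LYP-D3(BJ)/def2-SVP in the gas phase has come to 6.2 kcal/mol above the complex of the two partners; C8-Si2 measures 2.53 Å (bond order 0.75), C8-H2 measures 1.11 Å (0.88), Si2-H2 measures 2.21 Å (0.05). The path goes on beyond the point at 97% of that stretch: the energy there is still 70.7 kcal/mol above the minimum at the product end of the path. For the step as a whole, the calculation gives a reaction energy of -64.5 kcal/mol between the minima at the two ends of the path, in electronic energy at B3LYP-D3(BJ)/def2-SVP in the gas phase.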